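Two bonds have to be made in `CC(=O)[C:1]#[N+:3][S-:4].COC[C:7](c1ncco1)=[O:6]>>COC[C@:7]1(c2ncco2)[S:4][N:3]=[C:1](C(C)=O)[O:6]1`: C1-O6 forms and S4-C7 forms. O6-C7 drops to a single bond, and C1-N3, drawn triple on the left, is drawn double on the right. As drawn, from left to right, this step is a 1,3-dipolar cycloaddition of a nitrile sulfide to a carbonyl group. Partner A is `CC(=O)[C:1]#[N+:3][S-:4]`, which bears C1, N3 and S4, and partner B is `COC[C:7](=[O:6])c1ncco1`, which bears O6 and C7. The product holds a five-membered ring with one sulfur, one nitrogen, one oxygen and two carbons. Now look at what sits on the reacting carbons. C1 carries an acetyl group, and C7 carries a methoxymethyl group and an oxazole ring.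

Before trusting any of this in a route, I want a few things answered. Does the path stop at an intermediate? How long are the new bonds at the transition state? Where does charge go at the sulfur and carbon ends of the new contact? How high is the climb, and where does the step end?

The path has a single stage. The optimised transition state has lengths of 1.97 Å for C1-O6 and 2.54 Å for S4-C7 at the transition state. The finished ring has C1-O6 measuring 1.38 Å at the product end of the path and S4-C7 measuring 1.90 Å. To judge progress from bonding as well as distance, note that the charges are IAO charges and the bond orders are of Wiberg's kind, in the IAO basis, at B3LYP-D3(BJ)/def2-SVP. The bond order of C1-O6 at the transition state, 0.31, and that of S4-C7, 0.32, are about the same. C1-O6 has made 30% of its change in bond order at the transition state, and S4-C7 has made 35% of its change in bond order. The two old multiple bonds stand at a bond order of 2.17 for C1-N3 and a bond order of 1.48 for O6-C7. Putting the new bonds on one scale, the two forming bonds have made 32% of their change in bond order on average, and the transition state is early.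

Next, the charges at the two ends of the sulfur-carbon contact. S4 carries a charge of -0.02 e on S4 at the reactant end of the path and a charge of 0.11 e on S4 at the transition state. C7 carries a charge of 0.35 e on C7 at the reactant end of the path and a charge of 0.27 e on C7 at the transition state.

That leaves the energy, the number a synthetic chemist asks for. Here, energies are given in free energy (harmonic, 1 M) at ωB97M-V/def2-TZVP//B3LYP-D3(BJ)/def2-SVP in the gas phase and a barrier is counted from the separated molecules, unless something else is named. The step has a barrier of 16.3 kcal/mol above the separated molecules, in free energy (harmonic, 1 M) at ωB97M-V/def2-TZVP//B3LYP-D3(BJ)/def2-SVP in the gas phase. It ends with a -26.9 kcal/mol reaction energy between the separate, relaxed molecules of the two sides, in free energy (harmonic, 1 M) at ωB97M-V/def2-TZVP//B3LYP-D3(BJ)/def2-SVP in the gas phase.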